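`O=[S@@:8]1[O:3][CH2:1][CH:2]=[CH:7][C@@H:6]1c1ccccn1`

C6-S8 and C1-O3 are the two bonds to break in `O=[S@@:8]1[O:3][CH2:1][CH:2]=[CH:7][C@@H:6]1c1ccccn1>>O=[S:8]=[O:3].c1ccc(/[CH:6]=[CH:7]/[CH:2]=[CH2:1])nc1`. The step drawn here, read from left to right, is a retro-hetero-Diels-Alder loss of sulfur dioxide from a sultine to a diene. The left side is one molecule, a six-membered ring running S8, O3, C1, C2, C7, C6 and back to S8. S8 carries the ring oxygen O3 and a second oxygen outside the ring, doubly bonded; its other ring partner is C6. C1 is a methylene between O3 and C2. C2 and C7 are the two alkene carbons of the ring. C6 holds one hydrogen and a pyridine ring, attached through the pyridine carbon next to the nitrogen. S8 and C6 are both drawn as stereocentres. The right side has two molecules. One is sulfur dioxide, made of S8, O3 and the outer oxygen. The other is an open chain of four carbons, C1, C2, C7, C6, with the pyridine ring on the C6 end and C1 as a terminal methylene. C6-C7 rises to a double bond, drawn trans, with the pyridine ring and C2 on opposite sides. C2-C1 rises to a double bond as well. C7-C2 drops to a single bond. O3-S8 rises to a double bond. All energies are electronic energies in the gas phase; reaction energies are differences between the separate, relaxed molecules of the two sides; the geometries come from B3LYP-D3(BJ)/def2-SVP and stay the same at both levels. This step's reaction energy reads 7.6 kcal/mol at M06-2X/def2-TZVP and 5.9 kcal/mol at ωB97M-V/def2-TZVP: a shift of -1.7 kcal/mol. Among the 326 steps counted for this class, the same change of level shifts the reaction energy by -2.0 kcal/mol in the median, by -2.5 kcal/mol to -1.1 kcal/mol in eight of ten; among those counted, this step lies inside that span. For a further step in this class, take 2.0 kcal/mol off its reaction energy at M06-2X/def2-TZVP to estimate the one at ωB97M-V/def2-TZVP, with a margin of 0.9 kcal/mol, that span's farthest reach from its median; such a margin covers the move from one level to the other and says nothing of the error left at the second. Applied to this step, the rule turns 7.6 kcal/mol into 5.6 kcal/mol (less 2.0 kcal/mol); the value computed at ωB97M-V/def2-TZVP is 5.9 kcal/mol; the difference, 0.3 kcal/mol, is inside the margin.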